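What could the forecaster see, and what stayed hidden from it? It had two structures, the bonds that change, the level and the medium; every number of the calculation stayed hidden. The step as drawn runs `CC(C)(C)[N+:9](=[CH2:6])[O-:3].c1coc([C:2]#[CH:5])n1>>CC(C)(C)[N:9]1[CH2:6][CH:5]=[C:2](c2ncco2)[O:3]1`. The step drawn here, read from left to right, is a 1,3-dipolar cycloaddition of a nitrone to an alkyne. Partner A is `[CH2:6]=[N+:9]([O-:3])C(C)(C)C`, which bears O3, C6 and N9, and partner B is `[CH:5]#[C:2]c1ncco1`, which bears C2 and C5.

Read the drawing atom by atom. In partner A, N9 carries a tert-butyl group and a formal positive charge. It is double-bonded to the methylene carbon C6 and single-bonded to O3, which carries the formal negative charge. In partner B, C2 and C5 share a triple bond; C2 carries an oxazole ring through the ring carbon that stands between oxygen and nitrogen, and C5 carries one hydrogen. Two bonds form, C6-C5 and O3-C2, and N9, C6, C5, C2 and O3 end up in a ring of five atoms. C6-N9 drops to a single bond, and the triple bond between C5 and C2 is drawn as a double bond in the product. The oxazole ring stays on C2, next to O3, and the tert-butyl group stays on N9.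

What can anyone make of that drawing with no calculation at hand? Three things have to be guessed: how long each forming bond is at the saddle point, where on the path that saddle point lies, and how high it stands.

The forecaster reasoned that C6-C5 should be the more advanced bond because the two carbon ends are better matched in orbital size. It expected O3-C2 to be a softer and longer interaction, with the oxygen end pairing with the conjugated internal carbon. The forecaster guessed a length for each bond, and it expected the carbon-oxygen one to be the longer. The forecaster reasoned that a strongly exothermic step forming two new bonds should pass through an early transition state, with both bonds still long. For the height, the forecaster judged that the oxazole ring should give only modest activation. It thought that the tert-butyl group on nitrogen would add little, and it guessed one figure for the barrier from these points.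

Now the calculation, question by question. Is there one saddle point between the two sides, or more? The path has a single stage, and its saddle point has a single imaginary frequency of 399i cm-1.

How long are the forming bonds there? The optimised structure has C6-C5 at 2.06 Å at the transition state. The forecast of 2.20 Å for C6-C5 was 0.14 Å too long, which counts as a hit. On the oxygen side the saddle point has O3-C2 at 2.33 Å. The forecast of 2.35 Å for O3-C2 was 0.02 Å too long, which counts as a hit. A distance needs something to be set against. The path ends with C6-C5 at 1.50 Å at the product end of the path and O3-C2 at 1.36 Å.

How much bond is present at those distances? The bond orders are of Wiberg's kind, in the IAO basis and the charges are IAO charges, at B3LYP-D3(BJ)/def2-SVP. The saddle point carries a C6-C5 bond order of 0.42 at the transition state and an O3-C2 bond order of 0.22. And the bonds inside the partners? The same structure has a C6-N9 bond order of 1.36, a C5-C2 bond order of 2.43 and an N9-O3 bond order of 1.28.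

Where on the path does that place the saddle point? C6-C5 has covered 40% of the way to its product bond order, and O3-C2 has covered 20% of the way to its product bond order. The two forming bonds have made 30% of their change in bond order on average. The blind forecast that the transition state would be early holds: the saddle point is early.

Does the motion across the saddle point divide evenly between the forming bonds? C6-C5 makes up 84% of the stretching of the two forming bonds in the imaginary mode, and O3-C2 makes up 16% of the stretching of the two forming bonds in the imaginary mode. One index covers that balance: the step has a synchronicity of 0.67 at the transition state.

Does charge pass between the partners on the way up? Partner A has given up 0.09 e of charge at the transition state, and partner B has taken up 0.09 e of charge at the transition state. Which pair of frontier orbitals stands closer? Partner A offers the HOMO of partner A at -6.0 eV at B3LYP-D3(BJ)/def2-SVP, and partner B offers the LUMO of partner B at -1.3 eV at B3LYP-D3(BJ)/def2-SVP. The gap from the HOMO of partner A to the LUMO of partner B at B3LYP-D3(BJ)/def2-SVP, 4.7 eV, is smaller than the gap from the HOMO of partner B to the LUMO of partner A at B3LYP-D3(BJ)/def2-SVP, 6.2 eV.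

That leaves the energy. Here the level is ωB97M-V/def2-TZVP//B3LYP-D3(BJ)/def2-SVP in the gas phase, energies are told in electronic energy and a barrier is measured from the separated molecules, save where something else is named. What separates the two sides of the step? The calculation arrives at a reaction energy that comes to -52.3 kcal/mol in electronic energy between the separate, relaxed molecules of the two sides at ωB97M-V/def2-TZVP//B3LYP-D3(BJ)/def2-SVP in the gas phase. Does a surrounding medium alter the climb? Going from the gas phase to a conductor-like polarizable continuum model of acetonitrile at B3LYP-D3(BJ)/def2-SVP, in electronic energy, raises the barrier, counted from the separated molecules, by 2.1 kcal/mol. Going from the gas phase to the SMD (solvation model based on density) continuum model of acetonitrile at B3LYP-D3(BJ)/def2-SVP, in electronic energy, moves the barrier, counted from the separated molecules, by 0.8 kcal/mol: the two values count as about the same.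

How high is the saddle point, then, and how much does the answer vary with the method? On the geometries optimised at B3LYP-D3(BJ)/def2-SVP, the saddle point's and those of the minima on both sides, the barrier in electronic energy above the separated molecules in the gas phase comes to 4.7 kcal/mol at B3LYP-D3(BJ)/def2-SVP, 11.1 kcal/mol at B3LYP/6-31G(d), 3.3 kcal/mol at PBE0-D3(BJ)/def2-SVP, 10.5 kcal/mol at ωB97X-D/6-311+G(d,p) and 11.1 kcal/mol at ωB97M-V/def2-TZVP. The blind forecast of 15.0 kcal/mol for the barrier in electronic energy above the separated molecules at ωB97M-V/def2-TZVP//B3LYP-D3(BJ)/def2-SVP in the gas phase was 3.9 kcal/mol too high.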